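Frontier orbitals are where I start with this pair: `c1ccc(CC[C:2]#[CH:9])cc1.C[B:3](Cl)[Cl:1]>>C[B:3](Cl)/[CH:9]=[C:2](/CCc1ccccc1)[Cl:1]`. Partner A is `[CH:9]#[C:2]CCc1ccccc1`, which bears C2 and C9, and partner B is `C[B:3](Cl)[Cl:1]`, which bears Cl1 and B3. For all that comes, unless the sentence names something else, read every energy as electronic energy with zero-point energy at B3LYP-D3(BJ)/def2-SVP in the gas phase and every barrier as measured from the separated molecules. On the filled side stand the HOMO of partner A at -6.7 eV and the HOMO of partner B at -8.4 eV. On the empty side stand the LUMO of partner A at -0.3 eV and the LUMO of partner B at -1.1 eV. Which way do electrons run when the two meet? The gap from the HOMO of partner B to the LUMO of partner A, 8.2 eV, is larger than the gap from the HOMO of partner A to the LUMO of partner B, 5.6 eV.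

As drawn, from left to right, this step is a haloboration of an alkyne, boron and the halogen adding to one side over four centres. Now the drawing itself. C9 is the end carbon of the triple bond and carries its hydrogen. C2 is the inner carbon and carries the chain of two methylene groups that runs to the phenyl ring. B3 carries a methyl group and two chlorines, one of them Cl1. Two new bonds form, C9-B3 and C2-Cl1, and one breaks, B3-Cl1. The link between C9 and C2 is triple on the left of the arrow and double on the right. Does B3 reach C9 while Cl1 is still bound to B3? Do the three bonds move in one sweep, or does one of them run on alone?

By bond order is meant the Wiberg bond order in the IAO basis, by charge the IAO charge. The saddle point shows lengths of 1.67 Å for C9-B3 and 2.50 Å for C2-Cl1 and 1.99 Å for B3-Cl1 at the transition state. The bond that has to break starts out with B3-Cl1 at 1.77 Å at the reactant end of the path. The new bonds end up with C9-B3 at 1.55 Å at the product end of the path and C2-Cl1 at 1.76 Å. How far has each bond come on that road? C9-B3 has made 68% of its change in bond order at the transition state, while B3-Cl1 has made 38% of its change in bond order. For the other new bond, C2-Cl1 has made 21% of its change in bond order. As for the sequence, along the path C9-B3 changes before C2-Cl1. Along the path B3-Cl1 and C2-Cl1 change together. And the electrons at that point? Partner A has given up 0.37 e of charge at the transition state. Where between reactants and product does this structure lie? This is a central transition state, and the path has a single stage.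

How high is the climb to get there? In the calculation it comes out as a barrier of 6.0 kcal/mol in electronic energy with zero-point energy above the separated molecules at B3LYP-D3(BJ)/def2-SVP in the gas phase. What does it cost to bend each partner into shape? The electronic distortion energy of partner A at B3LYP-D3(BJ)/def2-SVP in the gas phase, 18.6 kcal/mol, is smaller than that of partner B, 31.0 kcal/mol. Against that cost stands the contact between the bent partners: the 18.6 kcal/mol of electronic energy to distort partner A, the 31.0 kcal/mol of electronic energy to distort partner B and the electronic interaction energy of -44.4 kcal/mol between them add up to the barrier of 5.2 kcal/mol in electronic energy above the separated molecules at B3LYP-D3(BJ)/def2-SVP in the gas phase. Where does the step end? The two sides are separated by a reaction energy that comes to -20.1 kcal/mol in electronic energy with zero-point energy between the separate, relaxed molecules of the two sides at B3LYP-D3(BJ)/def2-SVP in the gas phase.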